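Notes to self on `[CH2:1]=[O+:5][O-:3].CC(=O)/[CH:7]=[CH:6]/Cl>>CC(=O)[C@H:7]1[O:3][O:5][CH2:1][C@@H:6]1Cl`. Start with what sits where. In `[CH2:1]=[O+:5][O-:3]` the methylene carbon C1 is double-bonded to O5, which carries the formal positive charge, and O5 is joined to O3, which carries the formal negative charge. In `CC(=O)/[CH:7]=[CH:6]/Cl` the double bond C6-C7 has a chlorine on C6 and an acetyl group on C7, on opposite sides as drawn. Two new bonds are needed to reach `CC(=O)[C@H:7]1[O:3][O:5][CH2:1][C@@H:6]1Cl`: C1-C6 forms and O3-C7 forms. The product is a five-membered ring with two neighbouring oxygens. The transition state in question has the exo shape, with the acetyl carbonyl group s-cis to the reacting double bond C6-C7.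

What would one guess with no numbers at hand? The forecaster reasoned that the acetyl group pulls density out of the alkene and makes the chlorine-bearing carbon the electrophilic site. It mistook the carbon end of the three-atom partner for the nucleophilic one, which in a carbonyl oxide is the terminal oxygen, and on that premise reasoned that this way of joining the ends should be the electronically matched pairing. The forecaster judged the three-atom partner to be very reactive, and it expected a positive barrier above the free partners. For the reaction energy, the forecaster argued that two pi bonds are traded for two sigma bonds and that the charge separation should vanish. It expected a release of energy tempered by the weak oxygen-oxygen bond in the ring and by the lost conjugation of the enone.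

Now the numbers, and the convention they need: barriers are counted from the separated molecules; unless something else is named they are given in electronic energy, in the gas phase, at ωB97M-V/def2-TZVP//B3LYP-D3(BJ)/def2-SVP. For this saddle point the calculation finds a barrier of -6.6 kcal/mol in electronic energy above the separated molecules at ωB97M-V/def2-TZVP//B3LYP-D3(BJ)/def2-SVP in the gas phase. On the height of the saddle point: the blind forecast of 5.0 kcal/mol for the barrier in electronic energy above the separated molecules at ωB97M-V/def2-TZVP//B3LYP-D3(BJ)/def2-SVP in the gas phase was 11.6 kcal/mol too high. The product side comes out with a reaction energy of -69.9 kcal/mol in electronic energy between the separate, relaxed molecules of the two sides at ωB97M-V/def2-TZVP//B3LYP-D3(BJ)/def2-SVP in the gas phase. The blind forecast of -52.0 kcal/mol for the reaction energy in electronic energy between the separate, relaxed molecules of the two sides at ωB97M-V/def2-TZVP//B3LYP-D3(BJ)/def2-SVP in the gas phase was 17.9 kcal/mol too high.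

Next question: from where is the count started? The two partners form a complex on the way in, and from that zero the same saddle point has a barrier of 3.2 kcal/mol in electronic energy above the complex of the two partners at ωB97M-V/def2-TZVP//B3LYP-D3(BJ)/def2-SVP in the gas phase. At the geometry's own level, counted from the complex of the two partners the barrier in electronic energy at B3LYP-D3(BJ)/def2-SVP in the gas phase is 11.8 kcal/mol higher than counted from the separated molecules. One caution: in a basis of this size each partner borrows the other's basis functions once the two are close, which lowers the complex and the transition state by a few kcal/mol against the separated molecules (basis-set superposition).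

Then the level, geometries untouched: with the saddle point and the minima on both sides kept as optimised at B3LYP-D3(BJ)/def2-SVP, the barrier in electronic energy above the separated molecules in the gas phase comes to -10.0 kcal/mol at B3LYP-D3(BJ)/def2-SVP, -6.0 kcal/mol at M06-2X/def2-TZVP, -5.3 kcal/mol at ωB97X-D/6-311+G(d,p) and -6.6 kcal/mol at ωB97M-V/def2-TZVP. As shifts, going from B3LYP-D3(BJ)/def2-SVP to M06-2X/def2-TZVP//B3LYP-D3(BJ)/def2-SVP, in electronic energy in the gas phase, raises the barrier, counted from the separated molecules, by 4.0 kcal/mol, and going from B3LYP-D3(BJ)/def2-SVP to ωB97X-D/6-311+G(d,p)//B3LYP-D3(BJ)/def2-SVP, in electronic energy in the gas phase, raises the barrier, counted from the separated molecules, by 4.7 kcal/mol.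

Solvent models come at the end. For toluene, going from the gas phase to a conductor-like polarizable continuum model of toluene at B3LYP-D3(BJ)/def2-SVP, in electronic energy, raises the barrier, counted from the separated molecules, by 2.2 kcal/mol, and going from the gas phase to the SMD (solvation model based on density) continuum model of toluene at B3LYP-D3(BJ)/def2-SVP, in electronic energy, raises the barrier, counted from the separated molecules, by 1.6 kcal/mol. For acetonitrile, going from the gas phase to a conductor-like polarizable continuum model of acetonitrile at B3LYP-D3(BJ)/def2-SVP, in electronic energy, raises the barrier, counted from the separated molecules, by 4.4 kcal/mol, and going from the gas phase to the SMD (solvation model based on density) continuum model of acetonitrile at B3LYP-D3(BJ)/def2-SVP, in electronic energy, raises the barrier, counted from the separated molecules, by 3.5 kcal/mol.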